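`CC(C)(C)[C:1]#[CH:9].C[S:4][OH:7]`

Take C1-H7, C9-S4 and O7-H7: which of these have to be made and which broken in `CC(C)(C)[C:1]#[CH:9].C[S:4][OH:7]>>CC(C)(C)/[CH:1]=[CH:9]/[S@:4](C)=[O:7]`? As drawn, from left to right, this step is a syn addition of a sulfenic acid to an alkyne over five centres, giving the vinyl sulfoxide. What are the two molecules on the left? One is a terminal alkyne: C1 carries a tert-butyl group, C9 carries its own hydrogen, and a triple bond joins the two. The other is methanesulfenic acid, in which S4 holds a methyl group and O7, and O7 holds H7. On the right you see one molecule. You make C1-H7 and C9-S4, and you break O7-H7: H7 passes from O7 to C1. C1-C9 is a double bond on this side. And what does each reacting atom hold there? C1 has the tert-butyl group and the former H7, C9 has its own hydrogen and S4, and S4 has its methyl group and a double bond to O7. The drawing makes S4 a stereocentre and places the tert-butyl group and S4 on opposite sides of C1-C9. By reaction energy is meant the difference between the separate, relaxed molecules of the two sides; the geometries come from B3LYP-D3(BJ)/def2-SVP and stay the same at both levels; electronic energies in the gas phase are used throughout. At M06-2X/def2-TZVP this step's reaction energy is -27.9 kcal/mol; at ωB97M-V/def2-TZVP it is -30.8 kcal/mol: the reaction energy shifts by -2.9 kcal/mol. Over 289 counted steps of this class, the shift has a median of -2.9 kcal/mol, eight of ten from -3.4 kcal/mol to -2.6 kcal/mol; this step, one of those counted, lies inside that span. Given a further step of the class, the estimate of the reaction energy at ωB97M-V/def2-TZVP is the value at M06-2X/def2-TZVP less 2.9 kcal/mol; the margin is 0.5 kcal/mol (how far the span above reaches from its median); such a margin covers the move from one level to the other and says nothing of the error left at the second. On this step -27.9 kcal/mol less 2.9 kcal/mol gives -30.8 kcal/mol, which is the value computed at ωB97M-V/def2-TZVP to the tenth.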